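Let us put the step on the board: `c1(ccc(cc1)C[C@@H]1SC(NC1=O)=O)C(=O)/[CH:4]=[CH:6]/c1c(C)oc(-c2ccccc2)n1.[CH:3]1=[CH:1][CH:5]=[CH:7]C1>>c1ccc(cc1)-c1nc([C@@H:6]2[C@H:3]3[CH:1]=[CH:5][C@@H:7]([C@H:4]2C(=O)c2ccc(cc2)C[C@@H]2SC(=O)NC2=O)C3)c(o1)C`.

The forecaster thought the two new bonds should form in one step at unequal rates, because the alkene is unsymmetrically substituted. The forecaster had the structures, the changing bonds, the method and the questions, but no number. It reasoned that the aryl ketone on C4 would make C6 the beta carbon of the enone. It argued that the carbonyl group would draw electron density away from C6 and would give it the larger coefficient in the lowest empty orbital. The forecaster expected C3 to attack C6 first.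

The forecaster thought the oxazole ring on C6 would complicate this slightly. It reasoned that the ring nitrogen should be mildly withdrawing, while the ring oxygen could donate. The forecaster judged that this should moderate the imbalance and should leave its direction unreversed, since the ketone would remain the stronger polarizing group. The forecaster concluded that C6-C3 should be clearly shorter than C4-C7 at the saddle point.

We go on with the forecaster's other question, the height of the barrier. The forecaster reasoned that cyclopentadiene should be a very reactive diene. It argued that a simple activated alkene would meet this diene with a low barrier. It reasoned that the disubstituted alkene would raise that barrier, and it thought that the lost conjugation with the oxazole and the ketone would raise it too. It expected attractive dispersion between the diene and the aromatic rings to offset part of that cost. The forecaster concluded that the barrier should lie above that of the simple alkene.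

Now we read the drawings themselves. In the reactants C6-C4 is the double bond of the substrate, and the cyclopentadiene has double bonds at C3-C1 and C5-C7 with a single bond at C1-C5. In the product C6-C3 and C4-C7 are new bonds. C6-C4, C3-C1 and C5-C7 drop to single bonds, and C1-C5 becomes double.

Read left to right, the step is a Diels-Alder reaction.

OrbMol v2 (a neural network potential) supplied both geometries and energies. The potential approximates ωB97M-V/def2-TZVPD. Energies and geometries both carry a correction from a small network trained on similar steps at the potential's target DFT level.

Energies are gas-phase electronic energy, counted from the isolated molecules.

So how large is the barrier? The calculation yields an 11.8 kcal/mol barrier. The blind guess of 13.0 kcal/mol for the barrier came out 1.2 kcal/mol too high. For the two sides of the step we have a reaction energy of -27.3 kcal/mol between the isolated, relaxed molecules of the two sides. A single initial conformer underlies the barrier.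

Now we turn to the saddle point itself. GFN2-xTB provided charges and Wiberg bond orders. We begin with the two forming bonds, which show a C6-C3 bond order of 0.39 at the transition state and a C4-C7 bond order of 0.27. Between the alkene carbons stands a C6-C4 bond order of 1.39. The diene carbons give a C3-C1 bond order of 1.42, a C1-C5 bond order of 1.41 and a C5-C7 bond order of 1.48. The substrate has taken up electron density at the saddle point, and the cyclopentadiene has given up electron density at the saddle point.

What about the lengths on the board? We write down the product, with C6-C3 of length 1.57 Å at the product end of the path and C4-C7 measuring 1.57 Å at the end of the path. Against that we set C6-C3 measuring 2.09 Å in the transition structure. The forecast of 2.15 Å for C6-C3 turned out 0.06 Å too long. Then comes C4-C7 measuring 2.30 Å at the transition state. The guess of 2.40 Å for C4-C7 turned out 0.10 Å too long. The carbonyl group on the alkene lies under the diene (endo), and the other approach is not told here.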